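Let's take the step as drawn, and keep your eye on the labels: `C[C:9]#[N+:2][N-:7]/[CH:5]=[N:1]/c1cccc(Cl)c1>>C[c:9]1[n:2][n:7][cH:5][n:1]1-c1cccc(Cl)c1`. As drawn, from left to right, this step is a ring closure of an N-imidoyl nitrile imine to a 4H-1,2,4-triazole.

Which bonds have to be made and broken? One bond forms, C9-N1, and none breaks. What does the new bond join? C9 is the carbon of the nitrile imine, and it carries the methyl group; N1 is the imine nitrogen at the end of the chain, and it carries the meta-chlorophenyl ring. In the reactant, the formal plus charge stands on N2 and the formal minus charge on N7, and C5 carries one hydrogen. How do the other bonds answer? Write the product with localised double bonds. Then C5-N1 drops to a single bond, N7-C5 rises to a double bond, and C9-N2, a triple bond in the reactant, is a double bond in the product. Closing C9-N1 turns the open chain into a five-membered ring of C9, N2, N7, C5 and N1, and the product carries no formal charge.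

No structure was relaxed in a solvent model: each such model acts on the gas-phase geometries as they are; barriers are heights above the reactant at its lowest located minimum; all barriers rest on electronic energies from B3LYP-D3(BJ)/def2-SVP. The barrier of this step is 6.1 kcal/mol in the gas phase, 7.0 kcal/mol in a conductor-like polarizable continuum model of acetonitrile: a change of +0.9 kcal/mol. Across the 65 steps counted in this class, eight of ten shifts lie from +0.1 kcal/mol to +1.4 kcal/mol, around a median of +0.9 kcal/mol; this step is one of the counted; it lies within that span. If a further step of this class is in question, to get the barrier in the conductor-like model of acetonitrile, add 0.9 kcal/mol to the one in the gas phase; the margin that goes with the estimate is 0.8 kcal/mol (so far does the span reach from its median); the margin is on the shift alone, not on how true the continuum model is; at 0.8 kcal/mol the margin is over half of the median's 0.9 kcal/mol: the rule says which way the barrier shifts rather than how far. For the step at hand, 6.1 kcal/mol plus 0.9 kcal/mol gives 7.0 kcal/mol, the very value computed in the conductor-like model of acetonitrile, to the tenth; without the 0.9 kcal/mol of the rule the gap is 0.9 kcal/mol.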